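`CO[C@@:11]12[CH:10]=[CH:1][C@@H:2]([O:7][C:4]1=O)[C:5](SC)=[CH:8]2>>CO[c:11]1[cH:10][cH:1][cH:2][c:5](SC)[cH:8]1.O=[C:4]=[O:7]`

`CO[C@@:11]12[CH:10]=[CH:1][C@@H:2]([O:7][C:4]1=O)[C:5](C(F)(F)F)=[CH:8]2>>CO[c:11]1[cH:10][cH:1][cH:2][c:5](C(F)(F)F)[cH:8]1.O=[C:4]=[O:7]`

Read from left to right, both reactions drawn here are of one class: each is a retro-Diels-Alder loss of carbon dioxide from the bicyclic adduct of a 2-pyrone and an alkyne.

The single change between the two structures lies on C5: the methylthio member bears a methylthio group there, and the trifluoromethyl member bears a trifluoromethyl group. Each reactant is a bicyclic lactone with two bridgehead carbons, C2 and C11, joined by three bridges of two atoms each. One bridge is the double bond between C10 and C1, and a second is the double bond between C5 and C8. The third is the lactone unit: C4, which carries the carbonyl oxygen and is bonded to C11, and O7, which is bonded to C2. C2 bears a hydrogen and C11 a methoxy group.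

In both reactions two bonds break, C11-C4 and C2-O7, and no bond forms between atoms that were unbonded. C5 is an end of neither breaking bond. It is bonded to C2, so the changed group sits next to an atom that loses a bond.

The products are the same in kind for both members. C4, O7 and the carbonyl oxygen leave as carbon dioxide. The six carbons C11, C10, C1, C2, C5 and C8 make up the benzene ring of the other product, which has the methoxy group on C11 and the changed group on C5, with C8 between these two ring atoms.

No lower barrier is named where the two lie within 1.0 kcal/mol; the barriers are given at B3LYP-D3(BJ)/def2-SVP, in the gas phase, all of them; both members' barriers are counted from the reactant at its lowest located minimum; both kinds of energy rest on the geometries computed at B3LYP-D3(BJ)/def2-SVP, and the harmonic frequencies are computed there too; a zero-point-corrected energy holds the electronic energy and the zero-point energy of the harmonic vibrations.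

The methylthio member's barrier stands at 14.6 kcal/mol and the trifluoromethyl member's at 12.6 kcal/mol in electronic energy; the trifluoromethyl member's is the lower by 2.0 kcal/mol.

The methylthio member comes to a barrier of 13.2 kcal/mol in the zero-point-corrected energy, the trifluoromethyl member to one of 11.2 kcal/mol; the gap is 2.0 kcal/mol, and the lower barrier is the trifluoromethyl member's.

Between electronic energy and the zero-point-corrected energy the two barriers move by -1.4 kcal/mol (the methylthio member) and -1.4 kcal/mol (the trifluoromethyl member): taken as the trifluoromethyl member's barrier less the methylthio member's, the gap is -2.0 kcal/mol before the change and after, the same to the tenth.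

For the 329 pairs counted in this class, which 247 reactions make up, 1.7 kcal/mol is the median size of a barrier's move and 0.1 kcal/mol that of a gap's; eight of ten gaps move by 0.2 kcal/mol or less; of the 129 pairs whose gap is called in electronic energy, the order in the zero-point-corrected energy is the same in 123, the reverse in none and too close to call in 6; the class's count takes in this pair too.

When a further pair of the class is taken up, the gap in electronic energy carries over to the zero-point-corrected energy as it is, within 0.2 kcal/mol in eight cases of ten; against a gap's 0.1 kcal/mol, a barrier's own median move is 1.7 kcal/mol: twice as much or more; these numbers leave aside how near the harmonic treatment comes to the truth.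

This pair's own move of the gap, 0.0 kcal/mol, lies within the 0.2 kcal/mol that covers eight cases of ten; the trifluoromethyl member has the lower barrier in electronic energy and in the zero-point-corrected energy alike: the order holds.

How often such an estimate holds was counted on some computed cases of the class; for further cases it may hold less often.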